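Let us write down the bonds to make and break in `C[C:9](=O)[O:2][N-:1][C:8](=[O:6])[C:4]1(CC#N)CCC1>>C[C:9](=O)[O-:2].N#CC[C:4]1([N:1]=[C:8]=[O:6])CCC1`: C4-N1 forms, C4-C8 breaks and N1-O2 breaks.

Now we walk round the reactant, `C[C:9](=O)[O:2][N-:1][C:8](=[O:6])[C:4]1(CC#N)CCC1`. N1 carries the negative charge, and it has two neighbours, O2 and C8. O2 is joined to C9, the carbonyl carbon of an acetyl group. C8 is a carbonyl carbon as well, double-bonded to O6, and its other neighbour is C4. The reactant holds a four-membered carbon ring. C4 is a member of that ring, and it also carries a methylene group that bears the cyano group.

So C4 has to exchange its bond to C8 for a bond to N1, and O2 has to part from N1 and stay on C9. On the right of the board stands `N#CC[C:4]1([N:1]=[C:8]=[O:6])CCC1`, with N1 on C4 and C8 between N1 and O6. As drawn, C8-N1 rises to a double bond. Beside it stands the carboxylate ion `C[C:9](=O)[O-:2]`, which holds O2 and C9. The formal negative charge sits on N1 on the left and on O2 on the right.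

As drawn, from left to right, this step is a Lossen rearrangement of an O-acyl hydroxamate anion to an isocyanate and a carboxylate ion.

We fix our terms next. The level is B3LYP-D3(BJ)/ma-def2-SVP (with p functions on hydrogen) in a conductor-like polarizable continuum model of water, the energies are given in electronic energy and a barrier is counted from the minimum at the reactant end of the path, unless something else is named; the geometries were optimised in that medium too. By bond order is meant the Wiberg bond order in the IAO basis, by charge the IAO charge.

Our eyes go to C4, C8, N1 and O2, the four atoms of the changing bonds. 1% into the stretch of the path in which the bonds change, the electronic energy at B3LYP-D3(BJ)/ma-def2-SVP (with p functions on hydrogen) in a conductor-like polarizable continuum model of water stands at 9.5 kcal/mol above the minimum at the reactant end of the path; C4-N1 is 2.38 Å long (bond order 0.03), C4-C8 is 1.59 Å long (0.89), N1-O2 is 1.62 Å long (0.81).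

How high does the saddle point stand? The calculation finds a barrier of 27.7 kcal/mol above the minimum at the reactant end of the path, in electronic energy at B3LYP-D3(BJ)/ma-def2-SVP (with p functions on hydrogen) in a conductor-like polarizable continuum model of water. Right beside it stands a barrier of 31.9 kcal/mol above the minimum at the reactant end of the path, in electronic energy at ωB97M-V/def2-TZVP//B3LYP-D3(BJ)/ma-def2-SVP (with p functions on hydrogen) in a conductor-like polarizable continuum model of water.

Where does the transition state lie on the stretch? 39% of the stretch of the path in which the bonds change lies before the transition state. And how far have the three bonds come at that point? At the transition state the three forming and breaking bonds stand, on average, at 48% of their change in bond order; under 40% counts as early and over 60% as late, so it is central; the per cent of the stretch measures something else, the place on the way.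

Do C4-N1 and N1-O2 change together, or one after the other? Along the path C4-N1 lags behind N1-O2. How far along the stretch does each of these two reach the midpoint of its change? N1-O2 has made half of its change by 29% of the stretch of the path in which the bonds change, and C4-N1 has made half of its change by 57% of that stretch. And C4-C8, the bond between the ring carbon and the carbonyl carbon? C4-C8 has made half of its change by 42% of that stretch. The path runs in one stage.

We return to C4, C8, N1 and O2. 99% into the stretch of the path in which the bonds change, the electronic energy at B3LYP-D3(BJ)/ma-def2-SVP (with p functions on hydrogen) in a conductor-like polarizable continuum model of water stands at 15.6 kcal/mol below the minimum at the reactant end of the path; C4-N1 is 1.50 Å long (bond order 0.88), C4-C8 is 2.15 Å long (0.05), N1-O2 is 2.74 Å long (0.01).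

From the point at 99% of that stretch the energy has 21.6 kcal/mol yet to fall to the minimum at the product end of the path. The step comes with a -37.2 kcal/mol reaction energy between the minima at the two ends of the path, in electronic energy at B3LYP-D3(BJ)/ma-def2-SVP (with p functions on hydrogen) in a conductor-like polarizable continuum model of water.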